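What is the barrier of the step `C/[CH:8]=[N:4]\N.O/[CH:7]=[CH:1]/[NH2:2]>>[H]/[N:2]=[CH:1]/[CH:7](O)[CH:8](C)[NH:4]N` in two kinds of calculation, and where does this step stand among the steps of its class?

As drawn, one molecule is the hydrazone of acetaldehyde: a methyl group and one hydrogen sit on C8, which is double-bonded to N4, and N4 carries an amino group. The other molecule is an alkene with a double bond between C7 and C1: a hydroxy group and one hydrogen sit on C7, while C1 bears one hydrogen and the amino nitrogen N2, which carries H2 and another hydrogen. In this step, as in every member of its class, a carbon-carbon bond forms, a hydrogen-nitrogen bond forms, a hydrogen-nitrogen bond breaks, a carbon-nitrogen single bond becomes a double bond, a carbon-carbon double bond becomes a single bond and a carbon-nitrogen double bond becomes a single bond; the members are steps that start from two molecules, all from a public data set and recomputed here. Of a structure only the changing bonds, and which of them have an atom in common, decide on membership; 10 non-hydrogen atoms is the largest member's size.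

The alkene carbon C7 bonds to the hydrazone carbon C8, so C8-C7 forms. The N2-H2 bond breaks and N4-H2 forms. C7-C1 drops to a single bond, N2-C1 rises to a double bond, and C8-N4 drops to a single bond. At the saddle point the reacting atoms C8, C7, C1, N2, H2 and N4 form a ring of six atoms. New in the product are the carbon-carbon bond between C7 and C8, the imine unit at C1, whose N2 now bears one hydrogen, and the N-H bond on N4.

Geometries from B3LYP-D3(BJ)/def2-SVP; on them electronic energies in the gas phase, barriers from the separated molecules. From B3LYP-D3(BJ)/def2-SVP to ωB97M-V/def2-TZVP this step's barrier goes from 18.2 kcal/mol to 26.1 kcal/mol: by +7.9 kcal/mol. For that change the class's median is +8.2 kcal/mol over 34 steps computed alike; eight of ten lie between +6.6 kcal/mol and +9.2 kcal/mol; this step lies inside that span. A next step of this class computed alike: its barrier at B3LYP-D3(BJ)/def2-SVP plus the class's median, give or take 1.6 kcal/mol, is what to expect at ωB97M-V/def2-TZVP: it held in eight of ten or more of these steps. This step's own barriers, 18.2 kcal/mol at B3LYP-D3(BJ)/def2-SVP and 26.1 kcal/mol at ωB97M-V/def2-TZVP, differ by 7.9 kcal/mol; the sum with the median, 26.4 kcal/mol, is 0.3 kcal/mol off, within the allowance. This step belongs to the 34 steps counted.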